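What did the forecaster have to go on? Only the drawn structures, the list of changing bonds and the level of theory: the open chain `[H]/[N:6]=[N:8]\[C:2](C)=[N:7]\C` on one side and the closed product `C[n:7]1[nH:6][n:8][c:2]1C` on the other. No energy, no distance and no bond order lay before it.

The drawings themselves say this. The chain runs N6, N8, C2, N7, with a hydrogen on N6, a methyl group on C2 and a methyl group on N7. Its ends are N6 and N7, and N7-N6 forms. That closes a ring of four atoms.

From there the forecaster reasoned that this is a four-electron ring closure of a chain with two double bonds. It reasoned that a small ring with adjacent nitrogen lone pairs should lie well above the open chain. The forecaster argued that a step so costly in energy should have a transition state that looks like the product, so it expected a late one. It expected the forming bond to be compressed for two causes: the forecaster thought nitrogen atoms smaller than carbon, and it thought the late character would pull the ends closer still. The forecaster concluded that the barrier should exceed that of the all-carbon analogue, and that the lone pairs and the loss of conjugation would add to the cost.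

What has to be known first? How close the two ends stand at the saddle point. The optimised structure has N7-N6 measuring 1.97 Å at the transition state, and the motion across it carries a single imaginary frequency of 628i cm-1. On that distance, the blind forecast of 1.85 Å for N7-N6 at the transition state is 0.12 Å shorter than the calculated value and counts as a hit. For scale, the finished ring shows N7-N6 measuring 1.45 Å at the product end of the path.

A distance alone does not say how much bond there is. A word on definitions: bond orders are Wiberg bond orders in the IAO basis and charges are IAO charges, at B3LYP-D3(BJ)/def2-SVP. The saddle point then shows an N7-N6 bond order of 0.62 at the transition state. Around the ring the calculation finds a C2-N7 bond order of 1.35, a C2-N8 bond order of 1.51 and an N8-N6 bond order of 1.33. Does charge move between the ends? At the start there is N7 with a charge of -0.26 e at the reactant end of the path and N6 with a charge of -0.20 e. At the top there is N7 with a charge of -0.26 e at the transition state and N6 with a charge of -0.16 e.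

How far along is the new bond, and does the path pause anywhere? N7-N6 stands at 58% of its change in bond order, and the path runs in one stage. The blind forecast that the transition state would be late does not hold: the transition state is central.

What remains is the height. The convention comes before any energy: the level is ωB97M-V/def2-TZVP//B3LYP-D3(BJ)/def2-SVP in the gas phase and the energies are given in electronic energy, unless something else is named; a barrier is counted from the minimum at the reactant end of the path. The closed ring stands at a reaction energy of 18.5 kcal/mol in electronic energy between the minima at the two ends of the path at ωB97M-V/def2-TZVP//B3LYP-D3(BJ)/def2-SVP in the gas phase. The climb to the saddle point comes out as a barrier in electronic energy above the minimum at the reactant end of the path at ωB97M-V/def2-TZVP//B3LYP-D3(BJ)/def2-SVP in the gas phase that comes to 49.4 kcal/mol. Against that figure, the blind forecast of 48.0 kcal/mol for the barrier in electronic energy above the minimum at the reactant end of the path at ωB97M-V/def2-TZVP//B3LYP-D3(BJ)/def2-SVP in the gas phase lies 1.4 kcal/mol under the calculated value and counts as a hit.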